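Bonds to make and break, labelled atom by labelled atom, start from the reaction as drawn: `O=c1o[cH:8][c:1](C(F)(F)F)[cH:4][cH:9]1.C[C:3]#[C:7]Br>>C[C:3]1=[C:7](Br)[C@@H:8]2OC(=O)[C@H:9]1[CH:4]=[C:1]2C(F)(F)F`. As drawn, from left to right, this step is a Diels-Alder reaction of a 2-pyrone with an alkyne. Two bonds form, C9-C3 and C8-C7, and no bond breaks as drawn. Note to self: get the pyrone straight, since the labels are easy to mix up. `O=c1[cH:9][cH:4][c:1](C(F)(F)F)[cH:8]o1` is a six-membered ring of five carbons and one oxygen, with the carbonyl carbon bonded to the ring oxygen. On the other side of that oxygen comes C8, with one hydrogen. Next is C1, which carries the trifluoromethyl group, then C4, with one hydrogen, then C9, also with one hydrogen and bonded to the carbonyl carbon. Drawn with alternating bonds, the ring has double bonds at C1-C8 and C9-C4, with a single bond at C4-C1.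

The alkyne `C[C:3]#[C:7]Br` has its triple bond at C3-C7, with a methyl group on C3 and a bromine atom on C7. So the pairing is C9 with the methyl end and C8 with the bromine end. C1-C8 drops to a single bond, and so does C9-C4. C4-C1 rises to a double bond. C3-C7 drops to a double bond.

New in the product `C[C:3]1=[C:7](Br)[C@@H:8]2OC(=O)[C@H:9]1[CH:4]=[C:1]2C(F)(F)F` is a six-membered carbon ring through C8, C7, C3, C9, C4 and C1, spanned between C8 and C9 by the ring oxygen and the carbonyl carbon. C8 and C9 are now the two bridgeheads, each with its hydrogen, and the two bridges of carbon each hold one double bond: C3-C7 with its methyl group and bromine atom, C4-C1 with its hydrogen and trifluoromethyl group.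

Both barriers count from the separated molecules, at B3LYP-D3(BJ)/def2-SVP in the gas phase, with geometries and harmonic frequencies of that level; in this class two molecules meet at the saddle point. Zero-point energy is what a molecule's vibrations keep at absolute zero; a barrier takes in its change from starting point to saddle point. A correction of +0.8 kcal/mol leads from 18.0 kcal/mol in electronic energy to 18.8 kcal/mol with zero-point energy. 157 reactions counted for the class: a median correction of +0.7 kcal/mol, four in five between +0.5 kcal/mol and +1.0 kcal/mol. A margin of 0.3 kcal/mol around the electronic barrier plus 0.7 kcal/mol took in at least four in five of these reactions: keep it for a further reaction. Here: 18.0 kcal/mol plus 0.7 kcal/mol makes 18.7 kcal/mol, against 18.8 kcal/mol computed: 0.1 kcal/mol apart, inside the margin.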